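Two bonds have to change in `CC(C)Cc1cccc[c:6]1[N+:9]#[C-:4]>>CC(C)Cc1cccc[c:6]1[C:4]#[N:9]`: C6-C4 has to be made and C6-N9 has to be broken. As drawn, from left to right, this step is a rearrangement of an isocyanide to a nitrile.

What is the reactant? It is a benzene ring of six carbons with two substituents on neighbouring ring atoms. One ring carbon, C6, carries the isocyano group through its nitrogen, N9. The ring carbon next to C6 carries an isobutyl group: a methylene carbon joined to the ring, and beyond it a carbon with two methyl groups. The remaining four ring carbons each carry a hydrogen.

What do the reacting atoms bear as drawn? C6 has two ring neighbours, and N9 is its third partner. N9 has two partners: C6 through a single bond and C4 through a triple bond. It bears a formal positive charge. C4 is the end of the group. Its one partner is N9, it carries no hydrogen, and it bears a formal negative charge. The two formal charges stand on adjacent atoms, and the molecule as a whole is neutral.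

Which parts are the same on both sides? The ring, its four hydrogens and the isobutyl group appear unchanged in the product, and N9 and C4 are joined by a triple bond in both structures.

What is new in the product? The new bond is C6-C4. C4 now bears C6 and the triple bond to N9, N9 bears C4 alone, and neither atom carries a formal charge. The ring carbon C6 holds a cyano group, beside the ring carbon with the isobutyl group.

Barriers from the reactant at its lowest located minimum, in electronic energy, in the gas phase, on geometries optimised at B3LYP-D3(BJ)/def2-SVP. The barrier of this step: 41.7 kcal/mol at B3LYP/def2-SVP; 42.1 kcal/mol at B3LYP-D3(BJ)/def2-SVP; the move, +0.4 kcal/mol. Among the 192 steps of its class computed alike the median move is +0.2 kcal/mol; between -0.1 kcal/mol and +0.4 kcal/mol lie eight of ten: this step lies at the upper edge of that span. The class's median move, +0.2 kcal/mol, is small: what counts on a next step of this class computed alike is the allowance: the barrier at B3LYP/def2-SVP with the median added came within 0.3 kcal/mol of the barrier at B3LYP-D3(BJ)/def2-SVP in eight of ten or more of these steps. For this step too the sum came within the allowance: 41.9 kcal/mol, 0.2 kcal/mol from its barrier at B3LYP-D3(BJ)/def2-SVP.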